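Bonds to make and break in `C[Si](C)(C)/[C:8]([CH3:7])=[CH:3]/[CH:9]=[CH:1]\[CH:4]=[CH:11]\Cl>>C[Si](C)(C)[C:8](=[CH2:7])/[CH:3]=[CH:9]\[CH:1]=[CH:4]/[CH2:11]Cl`: H7-C11 forms and H7-C7 breaks. Reading the drawing, H7 starts on C7, the methyl carbon attached to C8, and ends on C11, the carbon bearing the chlorine at the other end of the chain. C8 also carries the trimethylsilyl group, and that group stays put. Walking along the seven carbons, the double bonds all have to shift by one position: C7-C8 rises to a double bond, C8-C3 drops to a single bond, C3-C9 rises to a double bond, C9-C1 drops to a single bond, C1-C4 rises to a double bond, and C4-C11 drops to a single bond.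

As drawn, from left to right, this step is a [1,7]-sigmatropic hydrogen shift.

The saddle point and the minima on both sides were optimised at B3LYP-D3(BJ)/def2-SVP, and the other two levels are single points on those geometries. How high is the saddle point for this move of H7? How far apart do the three levels put it? The level is B3LYP-D3(BJ)/def2-SVP in the gas phase and the energies are given in electronic energy, unless something else is named; a barrier is counted from the reactant at its lowest located minimum.

The geometry's own level comes first, with a barrier of 24.1 kcal/mol in electronic energy above the reactant at its lowest located minimum at B3LYP-D3(BJ)/def2-SVP in the gas phase. Keeping the basis set and swapping the functional, the calculation on those geometries gives a barrier of 22.7 kcal/mol in electronic energy above the reactant at its lowest located minimum at PBE0-D3(BJ)/def2-SVP//B3LYP-D3(BJ)/def2-SVP in the gas phase. The third level changes both names, and on the same geometries it yields a barrier of 26.7 kcal/mol in electronic energy above the reactant at its lowest located minimum at ωB97X-D/6-311+G(d,p)//B3LYP-D3(BJ)/def2-SVP in the gas phase.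

Now the two ends of the path, in the same order of levels. What separates the two sides of the step? The starting level has a 5.9 kcal/mol reaction energy in electronic energy between the separate, relaxed molecules of the two sides at B3LYP-D3(BJ)/def2-SVP in the gas phase. For the second level, the entry is a 6.7 kcal/mol reaction energy in electronic energy between the separate, relaxed molecules of the two sides at PBE0-D3(BJ)/def2-SVP//B3LYP-D3(BJ)/def2-SVP in the gas phase. The third level closes the list with a 3.1 kcal/mol reaction energy in electronic energy between the separate, relaxed molecules of the two sides at ωB97X-D/6-311+G(d,p)//B3LYP-D3(BJ)/def2-SVP in the gas phase.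

Last for these notes are the shifts of the barrier, again level by level. Here is the second level: set against B3LYP-D3(BJ)/def2-SVP, PBE0-D3(BJ)/def2-SVP//B3LYP-D3(BJ)/def2-SVP lowers the barrier, counted from the reactant at its lowest located minimum, by 1.4 kcal/mol, both in electronic energy in the gas phase. And for the third: set against B3LYP-D3(BJ)/def2-SVP, ωB97X-D/6-311+G(d,p)//B3LYP-D3(BJ)/def2-SVP raises the barrier, counted from the reactant at its lowest located minimum, by 2.6 kcal/mol, both in electronic energy in the gas phase.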